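The reactant `C[C@@H:7]1[C:6](=O)[CH:5]=[C:1]1C1CCCC1` is a four-membered ring with a carbonyl group and a ring double bond. The carbonyl carbon is C6. Its neighbours in the ring are C5, which carries one hydrogen, and C7, which carries the methyl group and one hydrogen. C1 carries the cyclopentyl group; it is double-bonded to C5 and singly bonded to C7. The step as drawn is `C[C@@H:7]1[C:6](=O)[CH:5]=[C:1]1C1CCCC1>>C/[CH:7]=[C:1](/C1CCCC1)[CH:5]=[C:6]=O`. The step drawn here, read from left to right, is an electrocyclic ring opening of a cyclobutenone to a vinylketene.

One bond breaks, C6-C7. In the drawing, C6-C5 rises to a double bond, C1-C7 rises to a double bond, and C5-C1 drops to a single bond. The methyl group remains on C7 and the cyclopentyl group on C1, now in the open chain of `C/[CH:7]=[C:1](\[CH:5]=[C:6]=O)C1CCCC1`. The structures leave several questions open. How far has C6-C7 stretched at the transition state? How far have C6-C5, C1-C7 and C5-C1 moved by that point? Where between reactant and product does the transition state lie? Does charge pass between C6 and C7 as they part?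

Charges are IAO charges and bond orders are Wiberg bond orders in the IAO basis, at B3LYP-D3(BJ)/def2-SVP. The optimised path has C6-C7 measuring 1.57 Å at the reactant end of the path, and then C6-C7 measuring 2.11 Å at the transition state. The calculation shows C6-C7 with a bond order of 0.41, and C6-C7 has made 58% of its change in bond order. Among the neighbouring bonds stand C6-C5 with a bond order of 1.36, C1-C7 with a bond order of 1.32 and C5-C1 with a bond order of 1.36. This is a central transition state.

At the two ends of the breaking bond, the path begins with a charge of 0.37 e on C6 at the reactant end of the path and a charge of -0.15 e on C7. Next come a charge of 0.39 e on C6 at the transition state and a charge of -0.21 e on C7.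

Two energies remain to be placed: the height of the climb and the end of the step. The level here is ωB97X-D/def2-TZVP//B3LYP-D3(BJ)/def2-SVP in the gas phase and the kind of energy free energy (low modes after Grimme, 1 M), save where another is named; a barrier is measured from the reactant at its lowest located minimum. The climb comes out as a barrier of 31.4 kcal/mol in free energy (low modes after Grimme, 1 M) above the reactant at its lowest located minimum at ωB97X-D/def2-TZVP//B3LYP-D3(BJ)/def2-SVP in the gas phase. The step closes with a reaction energy in free energy (low modes after Grimme, 1 M) between the reactant and the product, each at its lowest located minimum at ωB97X-D/def2-TZVP//B3LYP-D3(BJ)/def2-SVP in the gas phase that comes to 0.0 kcal/mol.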